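What the forecaster could see was the drawing of the step and the bonds that change; it could see no number of the calculation, no length, no charge and no energy. The step as drawn is `CCC(=O)[N:3]=[S@@:8](CC)[CH2:9][CH3:1]>>CCC(=O)[NH:3][S:8]CC.[CH2:9]=[CH2:1]`. As drawn, from left to right, this step is a syn elimination of a sulfilimine over five centres, the nitrogen taking the beta hydrogen, giving an alkene and a sulfenamide.

The reactant `CCC(=O)[N:3]=[S:8](CC)[CH2:9][CH3:1]` has sulfur S8 bonded to two ethyl groups and doubly bonded to nitrogen N3. N3 also carries a propanoyl group, attached through its carbonyl carbon. One of the two ethyl groups takes part: C9 is its methylene carbon, attached to S8, and C1 is its methyl carbon, which carries H1. The other ethyl group and the propanoyl group keep all their bonds. H1 travels from C1 to N3, so H1-C1 breaks and H1-N3 forms. C9-S8 breaks as well, and C1-C9 rises to a double bond. N3 and S8 stay bonded to each other, now by a single bond, and the products are `CCSNC(=O)CC` and ethylene, `C=C`.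

The forecaster reasoned that the positively polarised sulfur would leave negative character on N3. The lone pair of that nitrogen should then reach across to H1. The forecaster pictured the electron pair of H1-C1 sliding into the new double bond while C9-S8 heterolysed with its electrons staying on sulfur. The forecaster argued that the acyl group would withdraw electron density from N3 by conjugation and make it a weaker base. That weaker base was thought to push the barrier up somewhat. The forecaster assumed that plain alkyl groups would give the developing alkene no special stabilisation. The forecaster concluded with one firm value for the barrier.

For the geometry, the forecaster expected a fairly symmetric transition state. C9-S8 should be stretched well beyond its normal length and still be a bond. H1 should sit between the two heavy atoms and somewhat closer to C1. The forecaster judged that breaking and forming would be equally advanced. A transition state lying centrally between reactant and product would then be the natural result.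

The height of the step is the opening question. The level is ωB97M-V/def2-TZVP//B3LYP-D3(BJ)/def2-SVP in the gas phase, the energies are given in electronic energy and a barrier is counted from the minimum at the reactant end of the path, unless something else is named. In the calculation the step has a barrier that comes to 33.9 kcal/mol in electronic energy above the minimum at the reactant end of the path at ωB97M-V/def2-TZVP//B3LYP-D3(BJ)/def2-SVP in the gas phase. The blind forecast of 31.0 kcal/mol for the barrier in electronic energy above the minimum at the reactant end of the path at ωB97M-V/def2-TZVP//B3LYP-D3(BJ)/def2-SVP in the gas phase was 2.9 kcal/mol too low. The step as a whole comes with a reaction energy that comes to -1.5 kcal/mol in electronic energy between the minima at the two ends of the path at ωB97M-V/def2-TZVP//B3LYP-D3(BJ)/def2-SVP in the gas phase. The path runs in one stage.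

Next is the bond to sulfur. The optimised geometries have C9-S8 measuring 1.83 Å at the reactant end of the path and C9-S8 measuring 2.36 Å at the transition state. The forecast of 2.35 Å for C9-S8 was 0.01 Å too short, which counts as a hit.

The hydrogen in transit is the next question. Its bond to carbon appears with H1-C1 measuring 1.10 Å at the reactant end of the path and H1-C1 measuring 1.30 Å at the transition state. On the nitrogen side the geometry has H1-N3 measuring 1.41 Å. The forecast of 1.35 Å for H1-N3 was 0.06 Å too short, which counts as a hit.

Distances alone leave the electronic side of the step open. The charges are IAO charges and the bond orders are of Wiberg's kind, in the IAO basis, at B3LYP-D3(BJ)/def2-SVP. The three bonds that form or break carry an H1-N3 bond order of 0.37 at the transition state, an H1-C1 bond order of 0.53 and a C9-S8 bond order of 0.49. The bond order of H1-C1 at the transition state, 0.53, and that of C9-S8, 0.49, are about the same. The bond between the two carbons has a C1-C9 bond order of 1.35 at the transition state. Sulfur appears as S8 with a charge of 0.83 e at the reactant end of the path and then as S8 with a charge of 0.53 e at the transition state. Nitrogen appears as N3 with a charge of -0.69 e at the reactant end of the path and then as N3 with a charge of -0.55 e at the transition state.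

The bond orders can also be read as progress along the way from reactant to product. H1-N3 has covered 42% of the way to its product bond order, while H1-C1 has covered 45% of the way to its product bond order. C9-S8 has covered 49% of the way to its product bond order. At the transition state, H1-C1 and H1-N3 are about equally far along, and along the path H1-C1 and H1-N3 change together. The three changes come with a synchronicity of 0.96 at the transition state. The three forming and breaking bonds have made 45% of their change in bond order on average at the transition state. The blind forecast that the transition state would be central holds: this is a central transition state.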